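In `Fc1ccccc1[NH2+:9][BH3-:8].C[C:3](C(F)(F)F)=[O:6]>>Fc1ccccc1[NH:9][BH2:8].C[C@H:3](C(F)(F)F)[OH:6]`, N9 carries a benzene ring with a fluorine on the ring carbon next to the point of attachment, and it also holds B8, H9 and a second hydrogen. B8 bears three hydrogens, H8 among them, and the formal charges as drawn are plus on N9 and minus on B8. The amine-borane `[BH3-][NH2+]c1ccccc1F` therefore has one named hydrogen on each of its two central atoms. In the partner `C[C:3](=[O:6])C(F)(F)F`, C3 is the carbonyl carbon: it is double-bonded to O6 and flanked by a methyl group and a trifluoromethyl group. The ketone brings two sites for those hydrogens, C3 and O6.

A look across the arrow settles where each hydrogen goes. H8 leaves boron and ends on C3; H9 leaves nitrogen and ends on O6. Two bonds form, H8-C3 and H9-O6, and two break, B8-H8 and H9-N9, all in the same step. C3-O6 drops to a single bond. The alcohol `C[C@@H:3]([OH:6])C(F)(F)F` has four different substituents on C3, and it is drawn as one enantiomer. In `[BH2:8][NH:9]c1ccccc1F`, B8 is still bonded to N9, which keeps its ring and one hydrogen, while B8 keeps two hydrogens, and the formal charges of the reactant are gone from the drawing. Only hydrogens pass between the molecules: no bond joins a heavy atom of one to a heavy atom of the other on either side of the arrow. The ring, the methyl group and the trifluoromethyl group carry no bond that changes. By hydrogen count, the ketone gains two and the amine-borane gives up two. How high is the saddle point that carries both hydrogens across?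

No structure was relaxed in a solvent: each number there rests on single points at the gas-phase geometries and is set against the gas phase; energies are electronic, at B3LYP-D3(BJ)/def2-SVP, the barrier counted from the complex of the two partners; 0.5 kcal/mol or less counts as about the same. The calculation finds a barrier of 6.0 kcal/mol in the gas phase for the transfer of H8 and H9. In acetonitrile the conductor-like model raises the barrier by 2.2 kcal/mol and SMD raises it by 3.2 kcal/mol. In toluene the conductor-like model raises the barrier by 1.2 kcal/mol and SMD raises it by 1.3 kcal/mol. In the conductor-like model the barrier comes out 1.0 kcal/mol higher in acetonitrile than in toluene. By charge is meant the IAO charge. The named atoms are B8 and H8 at the boron end, N9 and H9 at the nitrogen end, and C3 and O6 of the carbonyl group; at them H8-C3 and H9-O6 form, B8-H8 and H9-N9 break, and C3-O6 drops to a single bond. The named atoms bear 0.14 e less charge, whatever its sign, at the transition state than at the reactant end of the path. Take 100 steps computed alike whose named atoms bear over 0.10 e less charge, signs aside, at the transition state: acetonitrile in the conductor-like model lowers the barrier in 31 of them, leaves it about the same in 35 and raises it in 34; this step is among the 34 with the higher barrier; in SMD acetonitrile raises this step's barrier.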